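Question: which bonds are made and which are reduced in order in `FC(F)[C:7]#[N+:2][S-:9].CCO[CH:3]=[C:5](C)C>>CCO[C@@H:3]1[C:7](C(F)F)=[N:2][S:9][C:5]1(C)C`, and where does the barrier of this step stand among its like?

The step drawn here, read from left to right, is a 1,3-dipolar cycloaddition of a nitrile sulfide to an alkene.

Two bonds have to be made, C7-C3 and S9-C5. As drawn, none of the bonds between the reacting atoms has to be broken outright; two of them keep their atoms at a reduced order. C7-N2 is a triple bond in the nitrile sulfide and a double bond in the product, and C3-C5, the double bond of the alkene, drops to a single bond.

The nitrile sulfide is a chain of three atoms, C7, N2 and S9. C7 bears a difluoromethyl group, with both fluorines on that outer carbon. N2 carries a formal positive charge and S9 a formal negative charge, and the two are joined by a single bond. C7 and S9 are the ends of the chain, and they take up the new bonds. The alkene has two unlike ends: C3 bears an ethoxy group through its oxygen and one hydrogen, while C5 bears two methyl groups and no hydrogen. As drawn, the carbon end C7 meets the ethoxy-bearing C3, and the sulfur end S9 meets the dimethyl-bearing C5.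

New in the product is a five-membered ring of C3, C7, N2, S9 and C5, with no formal charges. C3 is drawn as a stereocentre, and C5 now bears S9 beside its two methyl groups.

On geometries from B3LYP-D3(BJ)/def2-SVP throughout: electronic energies in the gas phase, with barriers from the separated molecules. This step's barrier is 2.9 kcal/mol at B3LYP-D3(BJ)/def2-SVP and 9.6 kcal/mol at ωB97M-V/def2-TZVP: it moves by +6.7 kcal/mol. Its class, 453 steps computed alike, has a median of +5.1 kcal/mol for that change, with eight of ten from +4.1 kcal/mol to +6.2 kcal/mol: this step lies over the upper end of that span. The barrier at B3LYP-D3(BJ)/def2-SVP with the class's median added came within 1.1 kcal/mol of the barrier at ωB97M-V/def2-TZVP in eight of ten or more of these steps: allow for as much on a next step of the class. This step's own sum, 8.0 kcal/mol, misses its barrier at ωB97M-V/def2-TZVP by 1.6 kcal/mol: more than the allowance.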